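Read from left to right, the structures as drawn are `CO[C:1](=[O:4])[CH-:5][N+:9]#[C:6]C(C)C>>CO[c:1]1[o:4][c:6](C(C)C)[n:9][cH:5]1`. The carbonyl carbon C1 carries the methoxy group and its oxygen O4. Next to it stands C5, which bears one hydrogen and the formal negative charge and links C1 to N9. N9 carries the formal positive charge and a triple bond to C6, and C6 holds the isopropyl group. As drawn, from left to right, this step is a ring closure of a C-acyl nitrile ylide to an oxazole. The new bond is C6-O4. In the drawn product, C5-C1 rises to a double bond, C6-N9 drops to a double bond and C1-O4 drops to a single bond. That product holds a five-membered ring.

How high is the saddle point on the way to that ring? And what does "the barrier" mean, when one saddle point can be quoted in several kinds of energy and from more than one zero? For the discussion that follows, the level is ωB97M-V/def2-TZVP//B3LYP-D3(BJ)/def2-SVP in the gas phase, the energies are given in electronic energy and a barrier is counted from the reactant at its lowest located minimum, unless something else is named.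

The calculation gives the step a barrier of 5.3 kcal/mol above the reactant at its lowest located minimum, in electronic energy at ωB97M-V/def2-TZVP//B3LYP-D3(BJ)/def2-SVP in the gas phase. Zero-point energy is the vibrational energy that a molecule keeps even in its lowest vibrational state. With that term added, the step shows a barrier of 5.0 kcal/mol above the reactant at its lowest located minimum, in electronic energy with zero-point energy at ωB97M-V/def2-TZVP//B3LYP-D3(BJ)/def2-SVP in the gas phase. Enthalpy brings a barrier of 4.4 kcal/mol above the reactant at its lowest located minimum, in enthalpy at ωB97M-V/def2-TZVP//B3LYP-D3(BJ)/def2-SVP in the gas phase. Passing to free energy, the harmonic treatment yields a barrier of 6.3 kcal/mol above the reactant at its lowest located minimum, in free energy (harmonic, 1 atm) at ωB97M-V/def2-TZVP//B3LYP-D3(BJ)/def2-SVP in the gas phase. A separate treatment of the low modes gives a barrier of 5.7 kcal/mol above the reactant at its lowest located minimum, in free energy (low modes after Grimme, 1 atm) at ωB97M-V/def2-TZVP//B3LYP-D3(BJ)/def2-SVP in the gas phase. The standard state comes next, and the harmonic treatment now gives a barrier of 6.3 kcal/mol above the reactant at its lowest located minimum, in free energy (harmonic, 1 M) at ωB97M-V/def2-TZVP//B3LYP-D3(BJ)/def2-SVP in the gas phase. Its low-mode counterpart is a barrier of 5.7 kcal/mol above the reactant at its lowest located minimum, in free energy (low modes after Grimme, 1 M) at ωB97M-V/def2-TZVP//B3LYP-D3(BJ)/def2-SVP in the gas phase.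

From where is the count made? One molecule stands on the left of the reaction, so no complex of two partners arises. The minimum at the reactant end of the path is a starting point of its own, and from it the calculation gives a barrier of 5.3 kcal/mol above the minimum at the reactant end of the path, in electronic energy at ωB97M-V/def2-TZVP//B3LYP-D3(BJ)/def2-SVP in the gas phase.

Where does the step lead? The step has a reaction energy that comes to -28.0 kcal/mol between the minima at the two ends of the path, in electronic energy at ωB97M-V/def2-TZVP//B3LYP-D3(BJ)/def2-SVP in the gas phase. The path shows a reaction energy that comes to -20.4 kcal/mol between the minima at the two ends of the path, in electronic energy at B3LYP-D3(BJ)/def2-SVP in the gas phase.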